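`CC(=O)N(C)c1ccc(/[C:3](=[N:9]\C)[N:2]=[N+:7]=[N-:6])cc1`

On C3 of the azide `CC(=O)N(C)c1ccc(/[C:3](=[N:9]\C)[N:2]=[N+:7]=[N-:6])cc1` three neighbours can be read off as drawn: a benzene ring, the nitrogen N9 joined by a double bond, and the nitrogen N2 joined by a single bond. N9 carries a methyl group as its only other substituent. N2 is the inner atom of the azide group, N7 is its central atom with the formal positive charge, and N6 is its terminal atom with the formal negative charge. The labelled atoms thus form an open chain that runs N9, C3, N2, N7, N6, with the methyl group at one end of it and the bare terminal nitrogen at the other.

The benzene ring is six-membered and has two substituents, which stand para to each other. One is the carbon C3. The other is an amide nitrogen bearing a methyl group and an acetyl group, and this amide group is joined to none of the labelled atoms.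

In the reaction the two ends of the chain meet: N9-N6 forms and closes the ring. In the same step C3-N2 rises to a double bond, and N9-C3 and N2-N7 drop to single bonds. As drawn, no bond breaks and no atom leaves, and the formal charges of the azide group are gone.

The product `CC(=O)N(C)c1ccc(-[c:3]2[n:9](C)[n:6][n:7][n:2]2)cc1` is a tetrazole, with a five-membered ring of one carbon and four nitrogen atoms. Around this ring the atoms run C3, N9, N6, N7, N2. The methyl group stays on N9, now a ring nitrogen next to C3. The benzene ring stays on C3, the one ring carbon, and the amide group stands para to C3, with its methyl and acetyl groups in place.

A card of this reaction's class is counted over 32 reactions that we have computed ourselves, each with a path that joins its two ends; each is, as drawn, an azide-tetrazole ring closure; all of them start from an N-methylbenzimidoyl azide with a group in the para position. The level is ωB97M-V/def2-TZVP//B3LYP-D3(BJ)/def2-SVP in the gas phase, the energies are electronic, and a barrier counts from the minimum at the reactant end of the path. The card's median barrier is 13.8 kcal/mol, and eight of ten of its barriers lie between 13.7 kcal/mol and 13.9 kcal/mol. The card's test on itself: each member is left out in turn and given the median of the others; the mean absolute error is 0.1 kcal/mol, and 100% of the estimates lie within two kcal/mol. This reaction's own estimate, made without it, is 13.8 kcal/mol. Calculated, the barrier is 13.7 kcal/mol. This barrier lies at the lower edge of the span in which eight of ten of the card's barriers lie. The estimate came out 0.1 kcal/mol too high, a miss about as large as the card's mean error of 0.1 kcal/mol. At the saddle point, N9-N6: between 2.19 Å and 2.20 Å in eight of ten of the card's reactions, 2.20 Å by the card's estimate, 2.20 Å in the calculation. Judged by how far the bond changes have come, the transition state is early.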